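`C[C:1](=[S:6])[O:8][c:2]1cccc(C#N)c1`

Look first at what stays the same. In both reactions O8 joins the ring carbon C2 to C1, and C1 carries a methyl group and a double bond to S6. Here is the whole change, drawn for the cyano member: `C[C:1](=[S:6])[O:8][c:2]1cccc(C#N)c1>>C[C:1]([S:6][c:2]1cccc(C#N)c1)=[O:8]`. You can read the bonds straight off it. C2-S6 forms and C2-O8 breaks in the same step, while O8-C1 rises to a double bond and C1-S6 drops to a single bond.

So what differs? One group on the ring. The cyano member carries a cyano group, and the tert-butyl member, `C[C:1](=[S:6])[O:8][c:2]1cccc(C(C)(C)C)c1`, carries a tert-butyl group at that very position. That ring carbon stands meta to C2: it neither gains nor loses a bond, and none of its neighbours does either.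

That leaves you with two questions. How far does the barrier move when the group is swapped? And what, if anything, looks different at the transition state?

Start with the barrier. What follows is electronic energy at ωB97M-V/def2-TZVP on geometries from B3LYP-D3(BJ)/def2-SVP in the gas phase, with each barrier counted from the reactant at its lowest located minimum, wherever nothing else is named. With the group swapped, from the tert-butyl member to the cyano member the barrier in electronic energy above the reactant at its lowest located minimum at ωB97M-V/def2-TZVP//B3LYP-D3(BJ)/def2-SVP in the gas phase goes down by 1.5 kcal/mol, from 44.2 kcal/mol to 42.7 kcal/mol.

Now look at each member's transition state. By bond order is meant the Wiberg bond order in the IAO basis, by charge the IAO charge, at B3LYP-D3(BJ)/def2-SVP. Where on the path does each one stand? The transition state is central in both members. The group sits on the ring, and C2 is the ring atom whose bonds change, so go to C2 next. How do the bond being lost and the bond being made compare in the tert-butyl member? At the transition state of the tert-butyl member, C2-O8 and C2-S6 are about equally far along. And across the two members? The two members are about the same in the share of its change in bond order that C2-S6 has made, the share of its change in bond order that C2-O8 has made, the charge on C2 and the charge on O8, all at the transition state.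

What differs, then? Look at S6, the atom that C2 takes up. The charge on S6 at the transition state of the tert-butyl member, -0.06 e, is more negative than that at the transition state of the cyano member, -0.02 e.

Where does each reaction end? The reaction energy in electronic energy between the reactant and the product, each at its lowest located minimum at ωB97M-V/def2-TZVP//B3LYP-D3(BJ)/def2-SVP in the gas phase for the tert-butyl member, -11.9 kcal/mol, and that for the cyano member, -12.1 kcal/mol, are about the same.

Now take the barrier once more: the barrier in electronic energy above the reactant at its lowest located minimum at B3LYP-D3(BJ)/def2-SVP in the gas phase for the cyano member, 40.8 kcal/mol, is lower than that for the tert-butyl member, 42.2 kcal/mol.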